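`C[Si:9](C)(C)[N:7](C1CC1)[CH:8]=[O:4]`

Which groups meet at the reacting atoms? Nitrogen N7 carries three: a trimethylsilyl group through Si9, a cyclopropyl ring, and the formyl carbon C8. That carbon bears one hydrogen and a double bond to O4. The step as drawn is `C[Si:9](C)(C)[N:7](C1CC1)[CH:8]=[O:4]>>C[Si:9](C)(C)[O:4]/[CH:8]=[N:7]/C1CC1`.

As drawn, from left to right, this step is a 1,3-shift of a silyl group from nitrogen to oxygen.

Which bonds must change? Si9-O4 forms and Si9-N7 breaks. N7-C8 rises to a double bond and C8-O4 drops to a single bond. The cyclopropyl ring and the three methyl groups stay as drawn.

What should these structures cost and return? The forecaster pictured silicon bound to both N7 and O4 at the saddle point. It reasoned that silicon would accept the extra coordination readily. The forecaster thought the amide could reach that geometry easily with only a hydrogen on C8. It reasoned that the small cyclopropyl group would weaken the nitrogen's donation into the carbonyl and ease the shift. The forecaster argued that a stronger silicon-oxygen bond should favour the product. It expected the lost amide stabilisation and the change from carbonyl to imine to work against that. The forecaster concluded that the silicon-oxygen bond should tip the balance toward the product.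

How high is the saddle point? What follows is electronic energy at ωB97M-V/def2-TZVP on geometries from B3LYP-D3(BJ)/def2-SVP in the gas phase wherever nothing else is named, with each barrier counted from the reactant at its lowest located minimum. The calculation arrives at a barrier in electronic energy above the reactant at its lowest located minimum at ωB97M-V/def2-TZVP//B3LYP-D3(BJ)/def2-SVP in the gas phase that comes to 19.3 kcal/mol. The blind forecast of 24.0 kcal/mol for the barrier in electronic energy above the reactant at its lowest located minimum at ωB97M-V/def2-TZVP//B3LYP-D3(BJ)/def2-SVP in the gas phase came out 4.7 kcal/mol too high.

Does the kind of energy alter that figure? Zero-point motion brings a barrier in electronic energy with zero-point energy above the reactant at its lowest located minimum at ωB97M-V/def2-TZVP//B3LYP-D3(BJ)/def2-SVP in the gas phase that comes to 18.8 kcal/mol. The enthalpy of activation is the difference in enthalpy between the saddle point and the reactant. For this step that kind of energy gives a barrier in enthalpy above the reactant at its lowest located minimum at ωB97M-V/def2-TZVP//B3LYP-D3(BJ)/def2-SVP in the gas phase that comes to 18.4 kcal/mol. The harmonic treatment yields a barrier in free energy (harmonic, 1 atm) above the reactant at its lowest located minimum at ωB97M-V/def2-TZVP//B3LYP-D3(BJ)/def2-SVP in the gas phase that comes to 19.0 kcal/mol. Treating the low modes brings a barrier in free energy (low modes after Grimme, 1 atm) above the reactant at its lowest located minimum at ωB97M-V/def2-TZVP//B3LYP-D3(BJ)/def2-SVP in the gas phase that comes to 19.1 kcal/mol. The change of standard state gives a barrier in free energy (harmonic, 1 M) above the reactant at its lowest located minimum at ωB97M-V/def2-TZVP//B3LYP-D3(BJ)/def2-SVP in the gas phase that comes to 19.0 kcal/mol for harmonic modes and a barrier in free energy (low modes after Grimme, 1 M) above the reactant at its lowest located minimum at ωB97M-V/def2-TZVP//B3LYP-D3(BJ)/def2-SVP in the gas phase that comes to 19.1 kcal/mol for the treated ones.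

What do other levels give on the same structures? On the geometries optimised at B3LYP-D3(BJ)/def2-SVP, the saddle point's and those of the minima on both sides, the barrier in electronic energy above the reactant at its lowest located minimum in the gas phase comes to 21.6 kcal/mol at B3LYP-D3(BJ)/def2-SVP, 20.5 kcal/mol at M06-2X/6-31G(d), 22.9 kcal/mol at ωB97X-D/6-311+G(d,p) and 19.3 kcal/mol at ωB97M-V/def2-TZVP. Set against B3LYP-D3(BJ)/def2-SVP, M06-2X/6-31G(d)//B3LYP-D3(BJ)/def2-SVP lowers the barrier, counted from the reactant at its lowest located minimum, by 1.1 kcal/mol, both in electronic energy in the gas phase. Set against B3LYP-D3(BJ)/def2-SVP, ωB97X-D/6-311+G(d,p)//B3LYP-D3(BJ)/def2-SVP raises the barrier, counted from the reactant at its lowest located minimum, by 1.3 kcal/mol, both in electronic energy in the gas phase.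

What does a continuum around the molecule do? The first model gives this: going from the gas phase to a conductor-like polarizable continuum model of acetonitrile at B3LYP-D3(BJ)/def2-SVP, in electronic energy, raises the barrier, counted from the reactant at its lowest located minimum, by 1.2 kcal/mol. Its companion for the same solvent adds a second figure: going from the gas phase to the SMD (solvation model based on density) continuum model of acetonitrile at B3LYP-D3(BJ)/def2-SVP, in electronic energy, moves the barrier, counted from the reactant at its lowest located minimum, by 0.6 kcal/mol, which counts as about the same. For the other solvent, going from the gas phase to a conductor-like polarizable continuum model of toluene at B3LYP-D3(BJ)/def2-SVP, in electronic energy, moves the barrier, counted from the reactant at its lowest located minimum, by 0.6 kcal/mol, which counts as about the same, and going from the gas phase to the SMD (solvation model based on density) continuum model of toluene at B3LYP-D3(BJ)/def2-SVP, in electronic energy, moves the barrier, counted from the reactant at its lowest located minimum, by 0.2 kcal/mol, which counts as about the same.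

Where does the step lead? The path shows a reaction energy in electronic energy between the minima at the two ends of the path at B3LYP-D3(BJ)/def2-SVP in the gas phase that comes to 5.2 kcal/mol. The same path has a reaction energy in electronic energy between the minima at the two ends of the path at ωB97M-V/def2-TZVP//B3LYP-D3(BJ)/def2-SVP in the gas phase that comes to 3.3 kcal/mol. The two molecules show a reaction energy in electronic energy between the separate, relaxed molecules of the two sides at ωB97M-V/def2-TZVP//B3LYP-D3(BJ)/def2-SVP in the gas phase that comes to 1.0 kcal/mol. The blind forecast of -3.0 kcal/mol for the reaction energy in electronic energy between the separate, relaxed molecules of the two sides at ωB97M-V/def2-TZVP//B3LYP-D3(BJ)/def2-SVP in the gas phase came out 4.0 kcal/mol too low.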